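`O=[C:8]1[CH:2]=[C:6](Cl)[C@@H:7]1c1ccco1`

Look at the drawing first. The starting material is a four-membered carbon ring. C8 carries the carbonyl oxygen, C2 beside it carries one hydrogen, C6 carries the chlorine, and C7 carries one hydrogen and the furan ring. C7 is also bonded back to C8, so the furan ring stands on one end of the C8-C7 bond, and the chlorine stands on the neighbouring ring carbon.

The step as drawn is `O=[C:8]1[CH:2]=[C:6](Cl)[C@@H:7]1c1ccco1>>O=[C:8]=[CH:2]/[C:6](Cl)=[CH:7]/c1ccco1`.

As drawn, from left to right, this step is an electrocyclic ring opening of a cyclobutenone to a vinylketene.

Reading across the arrow, C8-C7 breaks. C8-C2 rises to a double bond, and C8 keeps its oxygen. C6-C7 rises to a double bond, and C2-C6 drops to a single bond. The chlorine stays on C6 and the furan ring stays on C7.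

The saddle point between these two structures and the minima on both sides were optimised at B3LYP-D3(BJ)/def2-SVP, and each other level here is a single point on those geometries. Anyone planning work with this compound has plain questions. How high is the barrier at each level? How far apart do those numbers lie? What energy separates the two ends of the path at each level?

A word on the counting comes first: barriers are counted from the minimum at the reactant end of the path; unless something else is named they are given in electronic energy, in the gas phase, at B3LYP-D3(BJ)/def2-SVP. The calculation starts from a 16.6 kcal/mol barrier in electronic energy above the minimum at the reactant end of the path at B3LYP-D3(BJ)/def2-SVP in the gas phase. With another functional on the same basis set, the energies on those geometries give a 19.7 kcal/mol barrier in electronic energy above the minimum at the reactant end of the path at PBE0-D3(BJ)/def2-SVP//B3LYP-D3(BJ)/def2-SVP in the gas phase. Another basis set under that functional brings an 18.8 kcal/mol barrier in electronic energy above the minimum at the reactant end of the path at PBE0-D3(BJ)/def2-TZVP//B3LYP-D3(BJ)/def2-SVP in the gas phase. The third single point yields a 22.1 kcal/mol barrier in electronic energy above the minimum at the reactant end of the path at ωB97M-V/def2-TZVP//B3LYP-D3(BJ)/def2-SVP in the gas phase. The fourth yields a 22.0 kcal/mol barrier in electronic energy above the minimum at the reactant end of the path at ωB97X-D/def2-TZVP//B3LYP-D3(BJ)/def2-SVP in the gas phase.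

Now the two ends of the path, the ring and the open chain. The starting figure is a reaction energy in electronic energy between the minima at the two ends of the path at B3LYP-D3(BJ)/def2-SVP in the gas phase that comes to -7.5 kcal/mol. The first single point has a reaction energy in electronic energy between the minima at the two ends of the path at PBE0-D3(BJ)/def2-SVP//B3LYP-D3(BJ)/def2-SVP in the gas phase that comes to -2.5 kcal/mol. The second has a reaction energy in electronic energy between the minima at the two ends of the path at PBE0-D3(BJ)/def2-TZVP//B3LYP-D3(BJ)/def2-SVP in the gas phase that comes to -3.4 kcal/mol. From the third comes a reaction energy in electronic energy between the minima at the two ends of the path at ωB97M-V/def2-TZVP//B3LYP-D3(BJ)/def2-SVP in the gas phase that comes to -3.2 kcal/mol. From the fourth comes a reaction energy in electronic energy between the minima at the two ends of the path at ωB97X-D/def2-TZVP//B3LYP-D3(BJ)/def2-SVP in the gas phase that comes to -2.9 kcal/mol.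

Back to the barrier, with each single point set against the level of the geometry. For the first, going from B3LYP-D3(BJ)/def2-SVP to PBE0-D3(BJ)/def2-SVP//B3LYP-D3(BJ)/def2-SVP, in electronic energy in the gas phase, raises the barrier, counted from the minimum at the reactant end of the path, by 3.1 kcal/mol. For the second, going from B3LYP-D3(BJ)/def2-SVP to PBE0-D3(BJ)/def2-TZVP//B3LYP-D3(BJ)/def2-SVP, in electronic energy in the gas phase, raises the barrier, counted from the minimum at the reactant end of the path, by 2.1 kcal/mol. For the third, going from B3LYP-D3(BJ)/def2-SVP to ωB97M-V/def2-TZVP//B3LYP-D3(BJ)/def2-SVP, in electronic energy in the gas phase, raises the barrier, counted from the minimum at the reactant end of the path, by 5.5 kcal/mol. For the fourth, going from B3LYP-D3(BJ)/def2-SVP to ωB97X-D/def2-TZVP//B3LYP-D3(BJ)/def2-SVP, in electronic energy in the gas phase, raises the barrier, counted from the minimum at the reactant end of the path, by 5.4 kcal/mol.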